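Let us put the two structures on the board, `C/[CH:5]=[CH:8]/[CH2:6][O:2]/[CH:4]=[CH:9]\C#N` on the left and `C[C@H:5]([CH:8]=[CH2:6])[C@@H:9](C#N)[CH:4]=[O:2]` on the right, and begin where the forecaster began. The forecaster pictured a single sigmatropic shift of an allyl vinyl ether with no intermediate on the way. It reasoned that the vinyl fragment of O2, C4 and C9 would lie over the allyl fragment of C6, C8 and C5 in a cyclic arrangement. C9 and C5 should then approach through space while O2 and C6 should stretch apart.

From there the forecaster thought about the substituents. It argued that the breaking carbon-oxygen bond would run somewhat ahead of the forming carbon-carbon bond. The vinyloxy fragment should then look partly like an enolate, and the allyl fragment should look partly like a cation. The forecaster reasoned that the cyano group on C9 would stabilise negative charge gathering there. It reasoned likewise that the methyl group on C5 would support positive charge at that end of the allyl fragment. In the forecaster's view the two groups would cooperate. The barrier was therefore expected to lie below that of the unsubstituted parent system. The forecaster also expected an open geometry, with a forming distance longer than usual. The breaking bond should be stretched, but the forecaster thought that it would not be extremely so. Finally the forecaster judged that breaking and making would each be roughly midway, and it concluded that the transition state would be central.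

Now we read the drawings ourselves. C9 carries the cyano group and C5 carries the methyl group. C9-C5 forms and O2-C6 breaks. C4-O2 rises to a double bond, which gives the aldehyde of the product. C6-C8 rises to a double bond as well, which gives the terminal vinyl group. C9-C4 drops to a single bond, and C8-C5 drops to a single bond. The reacting atoms O2, C4, C9, C5, C8 and C6 form a ring of six atoms at the transition state, and the optimised saddle point has it as a chair.

We start with geometry. For the new carbon-carbon contact the saddle point shows C9-C5 at 2.47 Å at the transition state, and this bond ends as C9-C5 at 1.56 Å at the product end of the path. The blind forecast of 2.35 Å for C9-C5 at the transition state is 0.12 Å shorter than the calculated value and counts as a hit. Next comes the ether bond, which sets out as O2-C6 at 1.44 Å at the reactant end of the path and stands as O2-C6 at 2.09 Å at the transition state. On that distance, the forecast of 1.95 Å for O2-C6 is 0.14 Å shorter than the calculated value and counts as a hit.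

How far has each bond come by that point? A word on conventions before we answer: bond orders are Wiberg bond orders in the IAO basis and charges are IAO charges, at B3LYP-D3(BJ)/def2-SVP. In the calculation we find a C9-C5 bond order of 0.25 at the transition state and an O2-C6 bond order of 0.30. Around the rest of the ring we have a C4-O2 bond order of 1.51, a C6-C8 bond order of 1.48 and a C9-C4 bond order of 1.38, and the remaining bond shows a C8-C5 bond order of 1.46. Turned into progress, C9-C5 has made 27% of its change in bond order, while O2-C6 has made 67% of its change in bond order. Against the forecaster's guess that each would be roughly midway, making falls short of midway and breaking lies beyond it. As for the sequence, along the path O2-C6 changes before C9-C5, and along the path the bonds change in one stage. Oxygen goes from a charge of -0.30 e on O2 at the reactant end of the path to a charge of -0.42 e on O2 at the transition state. For the pair of bonds as a whole, the two forming and breaking bonds have made 47% of their change in bond order on average. Concerning the place of the saddle point on the path, the blind forecast that the transition state would be central holds: the saddle point is central.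

That leaves the energies, and here we fix our terms: the level is B3LYP-D3(BJ)/def2-TZVP//B3LYP-D3(BJ)/def2-SVP in the gas phase and the energies are given in electronic energy, unless something else is named; a barrier is counted from the reactant at its lowest located minimum. Across the whole step the computed structures give a reaction energy of -7.8 kcal/mol in electronic energy between the separate, relaxed molecules of the two sides at B3LYP-D3(BJ)/def2-TZVP//B3LYP-D3(BJ)/def2-SVP in the gas phase. For the chair saddle point we obtain a barrier in electronic energy above the reactant at its lowest located minimum at B3LYP-D3(BJ)/def2-TZVP//B3LYP-D3(BJ)/def2-SVP in the gas phase that comes to 24.5 kcal/mol. The blind forecast of 24.0 kcal/mol for the barrier in electronic energy above the reactant at its lowest located minimum at B3LYP-D3(BJ)/def2-TZVP//B3LYP-D3(BJ)/def2-SVP in the gas phase lies 0.5 kcal/mol under the calculated value and counts as a hit.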